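Let me begin with what the forecaster had in front of it. It had the structures, the bonds that change, the level and the medium. It had no number of the calculation. The step as drawn is `[C@@](c1cnc(cn1)NC([C@H](CC1CCCC1)n1cnc(c1)C(F)(F)F)=O)(OC)([NH+:4]1CCCC1)[O-:2].c1ccc[nH:6][c:10]1=[O:1]>>[OH:2][C@]([N:4]1CCCC1)(c1cnc(cn1)NC([C@H](CC1CCCC1)n1cc(nc1)C(F)(F)F)=O)OC.[OH:1][c:10]1cccc[n:6]1`.

What happens here is a proton relay by way of 2-pyridone which converts a zwitterionic tetrahedral adduct into the neutral one.

I read the drawing myself. The substrate has one tetrahedral carbon that bears a methoxy group, the pyrazine ring, O2 and N4. O2 carries a formal negative charge. N4 sits in the pyrrolidine ring, carries a formal positive charge and holds H4. The pyridone holds H6 on N6 and has O1 on C10. Two bonds form, O2-H6 and H4-O1. Two bonds break, N4-H4 and N6-H6. In the products O2 carries the former H6, N4 is neutral, and O1 carries the former H4 on a hydroxypyridine.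

Now the forecaster's reasoning. The forecaster judged the charged substrate to be high in energy in the gas phase. It reasoned that neutralising both charges should release a great deal of energy. The forecaster argued that this release should pay for the pyridine tautomer, which it mistook for the less favoured one; in the gas phase the hydroxypyridine is slightly more stable than the pyridone. The forecaster assumed that the partners would lie ready in a ring of weak contacts, so little reorganisation should be needed. The forecaster concluded that all this should keep the barrier down.

Then the lengths. The forecaster reasoned that O2 pulling H6 from N6 should be the driving force. It pictured the transition state as governed by H6 moving between N6 and O2. The forecaster expected a fairly central proton at the top. It judged that the release of energy should push this proton toward the early side. The forecaster expected N6-H6 to be stretched moderately and the new O2-H6 contact to be the longer of the two.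

I commit to that and turn to the calculation. Energies and coordinates come from a neural network potential, OrbMol v2. Numbers mean gas-phase free energy (298 K and 1 atm, low modes treated after Grimme), measured from the reactant-side minimum; in that minimum the molecules lie together as a single complex.

The energy comes first. The calculation yields a barrier of 1.8 kcal/mol. The blind guess of 2.5 kcal/mol for the barrier lay 0.7 kcal/mol too high. The balance of the step is a reaction energy of -2.7 kcal/mol, between the path's two minima, with the products together as one complex. Only one starting conformer and arrangement of the partners was followed.

Now H4, between N4 and O1. The optimised structures have N4-H4 measuring 1.04 Å at the reactant end and N4-H4 measuring 1.12 Å at the saddle point. On the oxygen side I read H4-O1 measuring 1.44 Å in the transition structure and H4-O1 measuring 1.00 Å at the path's product end.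

GFN2-xTB supplied the Wiberg bond orders. In those terms this proton shows a bond order of 0.66 for N4-H4 at the transition state and a bond order of 0.22 for H4-O1. The carbon-oxygen link of the pyridone comes in with a bond order of 1.38 for O1-C10.

Now H6 and its bond to N6. That bond shows a bond order of 0.33 for N6-H6. In length I have N6-H6 at 1.05 Å at the path's start and N6-H6 measuring 1.37 Å at the saddle. The forecast of 1.22 Å for N6-H6 came out 0.15 Å too short.

Its bond to O2 is the last item, with a bond order of 0.54 for O2-H6. The geometries give O2-H6 at 0.99 Å at the path's product end and O2-H6 measuring 1.13 Å in the transition structure. The guess of 1.28 Å for O2-H6 ended up 0.15 Å too long. The potential aims to copy ωB97M-V with def2-TZVPD. The energy of the saddle point was lowered by three tenths of a kcal/mol, to agree with DFT on steps of this kind.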